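`Cc1ccc([N:4]=[N+:6]=[N-:1])cc1.C[CH:8]=[CH2:2]>>Cc1ccc([N:4]2[N:6]=[N:1][C@@H:8](C)[CH2:2]2)cc1`

`N#Cc1ccc([N:4]=[N+:6]=[N-:1])cc1.C[CH:8]=[CH2:2]>>C[C@H:8]1[N:1]=[N:6][N:4](c2ccc(C#N)cc2)[CH2:2]1`

As drawn, from left to right, either reaction is a 1,3-dipolar cycloaddition of an azide to an alkene.

What stays the same in both: the alkene partner is propene, where C8 carries the methyl group and C2 is the methylene end, and the reacting part of the azide is a chain of three nitrogens, N4, N6 and N1, drawn with a formal positive charge on N6 and a formal negative charge on N1. Two bonds form, N4-C2 and N1-C8, so the ends of the chain get tied to the two alkene carbons. C2-C8 drops to a single bond, and N4-N6 drops to a single bond. No atom leaves; every atom of both partners ends up in the product. The one thing that differs is the group on N4: the 4-methylphenyl member has a 4-methylphenyl ring there, the 4-cyanophenyl member a 4-cyanophenyl ring. Note where it sits: right on N4, an atom that gains a bond to C2. The methyl or cyano group itself stands on the ring carbon opposite the one bonded to N4, further off. Both products are five-membered rings of N4, N6, N1, C8 and C2, drawn with a double bond between N1 and N6, the methyl group on C8 and the aryl ring on N4.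

A barrier means, for both members, the height above the separated molecules; every barrier below is an electronic energy at B3LYP-D3(BJ)/def2-SVP; at 1.0 kcal/mol or less a gap counts as too close to call; the energies in both media rest on the geometries optimised in the gas phase.

In the gas phase the calculation gives 14.1 kcal/mol for the 4-methylphenyl member and 13.1 kcal/mol for the 4-cyanophenyl member: the two lie 1.0 kcal/mol apart, too close to call.

The 4-methylphenyl member comes to a barrier of 14.7 kcal/mol in a conductor-like polarizable continuum model of toluene, the 4-cyanophenyl member to one of 13.6 kcal/mol: the two lie 1.1 kcal/mol apart, and the 4-cyanophenyl member has the lower barrier.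

The barriers move by +0.6 kcal/mol for the 4-methylphenyl member and by +0.5 kcal/mol for the 4-cyanophenyl member between the gas phase and the conductor-like model of toluene; the 4-cyanophenyl member's barrier less the 4-methylphenyl member's makes a gap of -1.0 kcal/mol before the change and of -1.1 kcal/mol after, a move of 0.1 kcal/mol.

For the 490 pairs counted in this class, which 505 reactions make up, barriers move by 0.8 kcal/mol in the median, gaps by 0.3 kcal/mol, each taken without its sign; in eight of ten pairs the gap moves by 0.6 kcal/mol at most; where the gap is called in the gas phase, in 278 pairs, the order holds in the conductor-like model of toluene in 253, turns in none and is too close to call in 25; this pair is one of those counted.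

Turning to a further pair of the class, the gap in the conductor-like model of toluene is estimated as the gap in the gas phase, plus or minus 0.6 kcal/mol in eight cases of ten; against a gap's 0.3 kcal/mol, a barrier's own median move is 0.8 kcal/mol: twice as much or more; how true the continuum model is lies outside these numbers.

The gap of this pair moves by 0.1 kcal/mol, which lies within the 0.6 kcal/mol that covers eight cases of ten; the order of the two is too close to call in the gas phase and called in the conductor-like model of toluene, with the 4-cyanophenyl member the lower.

How often such an estimate holds was counted on some computed cases of the class; for further cases it may hold less often.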